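In the reactant `C[CH:9](O)[O:2]/[N:1]=[N:3]/N` the carbon C9 carries a methyl group, a hydroxyl group and a hydrogen, and it is joined through the oxygen O2 to a chain of two doubly bonded nitrogens, N1 and N3. N3 bears an amino group. In the product `C[CH:9](O)[N:3](N)[N:1]=[O:2]` the same carbon, with its methyl and hydroxyl groups unchanged, sits on N3, and N1 is drawn with a double bond to O2. Reading one structure against the other, C9-N3 forms and C9-O2 breaks, O2-N1 rises to a double bond, and N1-N3 drops to a single bond. The reacting atoms C9, O2, N1 and N3 close a ring of four atoms at the transition state.

What would one expect from these structures alone? The forecaster reasoned that the hydroxyl oxygen on C9 could feed a lone pair into the orbital that empties as the bond to oxygen lengthens. It reasoned that the migrating carbon could therefore support positive charge, and that the departing chain could spread the matching negative charge over its three atoms. The forecaster argued that the swing of a saturated carbon across a small cyclic array would suffer from poor orbital overlap, and that this cost should be set against the help from the hydroxyl group when guessing the barrier. Because the cationic character was thought to make the shift feasible, the bond to oxygen was expected to change before the bond to nitrogen. The path was expected to run in two phases, a loosening and then a closing. The single transition state was expected to be central between the two minima.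

Two conventions are needed for what comes next. For bonding, the charges are IAO charges and the bond orders are of Wiberg's kind, in the IAO basis. For energies, unless something else is named, an energy here is an electronic energy at B3LYP-D3(BJ)/def2-SVP in the gas phase, and a barrier is counted from the minimum at the reactant end of the path.

The place to look on the way up is the position of C9 between its two partners: at 50% of the stretch of the path in which the bonds change the electronic energy at B3LYP-D3(BJ)/def2-SVP in the gas phase is 46.0 kcal/mol above the minimum at the reactant end of the path, with C9-N3 at 2.31 Å (bond order 0.21), C9-O2 at 2.33 Å (0.31). Where does the top of the path lie? In the calculation, the transition state lies at 54% of the stretch of the path in which the bonds change. On that question of position, the blind forecast that the transition state would be central holds: judged by how far the bond changes have come, the transition state is central.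

Beyond the top, the thing to look at is again the pair of contacts that C9 keeps with O2 and N3: at 74% of the stretch of the path in which the bonds change the electronic energy at B3LYP-D3(BJ)/def2-SVP in the gas phase is 37.2 kcal/mol above the minimum at the reactant end of the path, with C9-N3 at 2.03 Å (bond order 0.51), C9-O2 at 2.50 Å (0.09).

How do the two bonds share the path? For the breaking bond, C9-O2 reaches half of its change at 37% of the stretch of the path in which the bonds change, and for the forming bond, C9-N3 reaches half of its change at 70% of that stretch. As to the sequence, the blind forecast that C9-O2 would change before C9-N3 along the path holds: along the path C9-N3 lags behind C9-O2. The forecast that the path would run in two stages does not hold: the path runs in one stage.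

There remains the height of the climb. The path's own level yields a barrier of 46.4 kcal/mol in electronic energy above the minimum at the reactant end of the path at B3LYP-D3(BJ)/def2-SVP in the gas phase. A single-point energy on the same geometries comes out as a barrier of 51.7 kcal/mol in electronic energy above the minimum at the reactant end of the path at ωB97M-V/def2-TZVP//B3LYP-D3(BJ)/def2-SVP in the gas phase. With regard to the height, the blind forecast of 32.0 kcal/mol for the barrier in electronic energy above the minimum at the reactant end of the path at B3LYP-D3(BJ)/def2-SVP in the gas phase came out 14.4 kcal/mol too low.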